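Question: how does `C[CH:6]([CH2:1]O)[NH:7][CH2:9]N` break up into `C[CH-]/[NH+]=C\N` and `CO`, how high is the barrier, and where on the path do the bonds change?

Start with the drawn structures. C6 bears a methyl group, the nitrogen N7 and the methylene carbon C1. C1 carries the hydroxyl group. N7 links C6 to C9, and C9 holds a terminal amino group and the hydrogen H9. In the products C1 has left with its hydroxyl group and with the former H9, as methanol. The other fragment is drawn with a negative formal charge on C6 and a positive one on N7. Going from the one drawing to the other, C6-C1 breaks, C9-H9 breaks, and C1-H9 forms. In the drawn product C9-N7 rises to a double bond. The reacting atoms C1, C6, N7, C9 and H9 close a ring of five atoms at the transition state.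

What would one expect from this alone? The forecaster reasoned that the electron pair of the breaking carbon-carbon bond would stay on C6, so that C1 would become cation-like. It thought that H9 would then cross as a hydride from C9. The forecaster argued that the hydroxyl group on C1 and the nitrogen neighbours of C9 should help, but that they could not pay for a carbanion next to a cationic nitrogen. It reasoned that the small ring would make the hydrogen transfer awkward as well. From a costly transfer and a charge-separated product the forecaster concluded that the barrier would be very high and that the transition state would come late. The carbon-carbon bond was expected to stretch ahead of any motion of H9. Of the two bonds to H9, the forecaster expected C9-H9 to loosen ahead of the making of C1-H9, since C1 should need its electron deficiency to pull the hydride across. The forecaster pictured this sequence as a path in two stages through a single saddle.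

Now follow the computed path from the reactant end. Two conventions apply throughout: unless something else is named, an energy here is an electronic energy at B3LYP-D3(BJ)/def2-SVP in the gas phase, and a barrier is counted from the minimum at the reactant end of the path; and the bond orders are of Wiberg's kind, in the IAO basis.

The place to look at the start is the link between C6 and C1, and how close H9 stands to C1. In the calculation, at 23% of the stretch of the path in which the bonds change the electronic energy at B3LYP-D3(BJ)/def2-SVP in the gas phase is 53.3 kcal/mol above the minimum at the reactant end of the path, with C1-H9 at 2.06 Å (bond order 0.03), C6-C1 at 2.22 Å (0.72), C9-H9 at 1.09 Å (0.91).

Next, where is the top? The transition state comes at 69% of the stretch of the path in which the bonds change. On that position: the blind forecast that the transition state would be late does not hold: judged by how far the bond changes have come, the transition state is central. The top of the path corresponds to a barrier in electronic energy above the minimum at the reactant end of the path at B3LYP-D3(BJ)/def2-SVP in the gas phase that comes to 81.3 kcal/mol. A single-point energy on the same geometries yields a barrier in electronic energy above the minimum at the reactant end of the path at ωB97M-V/def2-TZVP//B3LYP-D3(BJ)/def2-SVP in the gas phase that comes to 89.5 kcal/mol. As for the height, the blind forecast of 62.0 kcal/mol for the barrier in electronic energy above the minimum at the reactant end of the path at B3LYP-D3(BJ)/def2-SVP in the gas phase was 19.3 kcal/mol too low.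

How far has each bond come at the saddle point? There, at the transition state, C6-C1 is further along than C9-H9. Concerning the two bonds to H9, the blind forecast that C9-H9 would change before C1-H9 along the path stays open: the calculation does not settle it. The forecast that the path would run in two stages does not hold: the path runs in one stage.

What remains is the product end, where the question is whether the former H9 sits on C1 and how distant C1 is from C6. The optimised path shows that at 99% of the stretch of the path in which the bonds change the electronic energy at B3LYP-D3(BJ)/def2-SVP in the gas phase is 60.3 kcal/mol above the minimum at the reactant end of the path, with C1-H9 at 1.11 Å (bond order 0.89), C6-C1 at 2.76 Å (0.03), C9-H9 at 1.91 Å (0.06).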